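`CC[C:9]#[N+:5][CH2-:4].C=CC[CH:8]=[CH2:2]>>C=CC[C@@H:8]1[CH2:4][N:5]=[C:9](CC)[CH2:2]1`

`CC[C:9]#[N+:5][CH2-:4].C[Se][CH:8]=[CH2:2]>>CC[C:9]1=[N:5][CH2:4][C@H:8]([Se]C)[CH2:2]1`

Taken from left to right as drawn, each of the two reactions is a 1,3-dipolar cycloaddition of a nitrile ylide to an alkene.

Same in both: the left-hand side holds one nitrile ylide, with an ethyl group on C9, a triple bond from C9 to N5, and the methylene carbon C4 on N5. C4 carries the negative formal charge, N5 the positive one. The other molecule on the left has the double bond C2-C8, with C2 as the methylene end and C8 as the carbon that bears the group. The right-hand side of each reaction is a single molecule with one five-membered ring. Now the bonds, told once for both members. C9-C2 forms and C4-C8 forms: those are the two new bonds. C2-C8 drops to a single bond. The triple bond of the ylide stands as a double bond in the ring, and the two formal charges are gone. Ring path, for later: C8, C4, N5, C9, C2, back to C8.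

The one change: the allyl member has an allyl group on C8, the methylseleno member a methylseleno group. Each group sits directly on C8, an atom whose bonds change, on both sides of the reaction. In the allyl member a methylene carbon is the atom on C8, and the group's own double bond stands further off. In the methylseleno member selenium is the atom on C8, and its methyl stands further off.

Lower means more negative or less positive, and a lower member is named only where the two differ by more than 1.0 kcal/mol; at neither level is a structure relaxed again: reactants and products stand as optimised at B3LYP-D3(BJ)/def2-SVP; right-hand side less left-hand side, taken between the separate, relaxed molecules of the two sides: that is either member's reaction energy; only the level changes; the reaction energies stay electronic and in the gas phase.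

At B3LYP/def2-SVP, -66.2 kcal/mol is computed as the reaction energy of the allyl member, -64.3 kcal/mol as that of the methylseleno member: a difference of 1.9 kcal/mol, and the allyl member lies lower.

At B3LYP-D3(BJ)/def2-SVP the allyl member shows a reaction energy of -73.2 kcal/mol, the methylseleno member one of -72.5 kcal/mol; the two differ by 0.7 kcal/mol: too close to call.

The difference, the methylseleno member's reaction energy less the allyl member's, is what a formal exchange would cost or give: the methylseleno member's reaction forwards together with the allyl member's backwards.

As the level changes, the allyl member's reaction energy shifts by -7.0 kcal/mol, the methylseleno member's by -8.2 kcal/mol; that takes the difference from +1.9 kcal/mol to +0.7 kcal/mol: a change of 1.2 kcal/mol.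

For this class the count runs over 328 pairs, which draw on 315 reactions: 0.7 kcal/mol is the median size of a difference's change, 7.4 kcal/mol that of a reaction energy's shift; in eight pairs out of ten the change is 1.3 kcal/mol or less; for the 192 pairs that can be ranked at B3LYP/def2-SVP, the ranking at B3LYP-D3(BJ)/def2-SVP is the same in 170, reversed in 2 and too close to call in 20; this pair was itself counted for the class.

For a pair of the class that was not counted, carry the difference at B3LYP/def2-SVP over unchanged; eight times out of ten the difference at B3LYP-D3(BJ)/def2-SVP lies within 1.3 kcal/mol of that; in 170 of the 192 ranked pairs the lower member stays the same; a difference changes by 0.7 kcal/mol in the median, a reaction energy on its own shifts by 7.4 kcal/mol: at least twice as much; the 1.3 kcal/mol reflects how the differences scatter, not how accurate either level is.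

Held against that rule, this pair's difference changes by 1.2 kcal/mol, within the rule's 1.3 kcal/mol; at B3LYP/def2-SVP the lower reaction energy belongs to the allyl member; at B3LYP-D3(BJ)/def2-SVP the call is too close.

How often such an estimate holds was counted on some computed cases of the class; for further cases it may hold less often.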